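`Fc1ccccc1[C:5]1=[CH:9][CH2:4][C:8](=[O:6])[CH2:2]1`

The bonds to find in this drawing are C4-C8 and C2-C8: `Fc1ccccc1[C:5]1=[CH:9][CH2:4][C:8](=[O:6])[CH2:2]1>>[O+:6]#[C-:8].Fc1ccccc1[C:5]([CH:9]=[CH2:4])=[CH2:2]`. The step drawn here, read from left to right, is a cheletropic loss of carbon monoxide from a cyclic ketone to a diene. What do you have on the left? A five-membered cyclic ketone with one carbon-carbon double bond in its ring. The carbonyl carbon C8 carries O6, and its two ring neighbours are the methylene carbons C4 and C2. C4 is bonded to C9, which bears one hydrogen; C2 is bonded to C5; and C5 and C9 share the double bond. What sits on C5? A phenyl ring with fluorine on the ring carbon next to the point of attachment. Now, what has to break? Both C4-C8 and C2-C8 break, and C8 stands apart with O6 as carbon monoxide, with C8-O6 drawn as a triple bond, a formal plus on O6 and a formal minus on C8. The other product is an open-chain diene running C2, C5, C9, C4. Does a bond form between atoms that were apart? No: each bonded pair on the product side is already bonded in the reactant. C4-C9 rises to a double bond, and C5-C2 rises to a double bond. C9-C5 drops to a single bond. C2 and C4 are the methylene ends of the diene. By reaction energy is meant the difference between the separate, relaxed molecules of the two sides; the comparison is of electronic energies in the gas phase; only the level of the energy changes: the geometries are those of B3LYP-D3(BJ)/def2-SVP. From B3LYP-D3(BJ)/def2-SVP to ωB97M-V/def2-TZVP this step's reaction energy goes from 32.8 kcal/mol to 26.5 kcal/mol; the shift is -6.3 kcal/mol. Among the 454 steps counted for this class, shifts run from -6.5 kcal/mol to -3.4 kcal/mol in eight cases of ten, with a median of -4.6 kcal/mol; this step is among those counted and lies inside that span. For a further step of this class, the reaction energy at ωB97M-V/def2-TZVP is estimated as the one at B3LYP-D3(BJ)/def2-SVP less 4.6 kcal/mol, usually to within 1.9 kcal/mol, as far as that span reaches from the median; what the margin covers is the shift's spread among the counted steps, not the error of either level. This step by the rule: 32.8 kcal/mol less 4.6 kcal/mol comes to 28.2 kcal/mol, where ωB97M-V/def2-TZVP gives 26.5 kcal/mol; 1.7 kcal/mol apart, inside the margin.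

How often such an estimate holds was counted on some computed cases of the class; for further cases it may hold less often.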